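Start with what hangs on the reacting atoms in the drawing: `[H]/[N:3]=[CH:7]/C.C=[N:6][C:4](=C)C>>C=[N:6][NH:3][CH:7](C)[C:4](=C)C`. In this step a carbon-carbon bond forms, a nitrogen-nitrogen bond forms, a carbon-nitrogen bond breaks and a carbon-nitrogen double bond becomes a single bond; the steps of its class, steps that start from two molecules, taken from a public data set and computed anew, all share this pattern of bonds between the same elements. In the steps of one class the same bonds change and the same ones share an atom; the members have at most 10 non-hydrogen atoms. One molecule is ethanimine: N3 carries a hydrogen and a double bond to C7, and C7 carries a hydrogen and a methyl group. In the other molecule N6 stands between two carbons: a methylene end held by a double bond, and C4 held by a single bond. C4 carries a methyl group and another methylene end, also held by a double bond. C4-C7 forms as the new carbon-carbon bond, N6-N3 forms as the new nitrogen-nitrogen bond, C4-N6 breaks, and C7-N3 drops to a single bond. At the saddle point C4, N6, N3 and C7 make up a ring of four atoms. The product is an open chain: N3 now bears N6, C7 and its hydrogen, C7 bears C4, N3, a hydrogen and the methyl group, C4 is bonded to C7 in place of N6, and N6 is bonded to N3 in place of C4. On geometries from B3LYP-D3(BJ)/def2-SVP throughout: electronic energies in the gas phase, with barriers from the separated molecules. From B3LYP-D3(BJ)/def2-SVP to ωB97M-V/def2-TZVP this step's barrier goes from 67.7 kcal/mol to 74.5 kcal/mol: by +6.8 kcal/mol. Among the 44 steps of its class computed alike the median move is +6.7 kcal/mol; between +4.8 kcal/mol and +9.7 kcal/mol lie eight of ten: this step lies inside that span. An estimate for a next step of the class computed alike: its barrier at B3LYP-D3(BJ)/def2-SVP and the class's median on top, 3.0 kcal/mol either way, for the barrier at ωB97M-V/def2-TZVP; eight of ten or more of the counted steps bear that out. With nothing added this step's barriers at B3LYP-D3(BJ)/def2-SVP and at ωB97M-V/def2-TZVP lie 6.8 kcal/mol apart; once the median is added the distance is 0.1 kcal/mol (the sum: 74.4 kcal/mol): within the allowance. The 44 steps counted include this step.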